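Student: When somebody quotes "the barrier" for this rearrangement, which number do they mean?

Let us begin with the bonds. In `CO[C:9](=[CH2:7])[O:1][CH2:2]/[CH:4]=[CH:3]/F` one new bond, C7-C3, forms, and one old bond, O1-C2, breaks. Around them the double bonds move over. C9-O1 rises to a double bond and C2-C4 rises to a double bond. C7-C9 drops to a single bond and C4-C3 drops to a single bond. Follow the labels round: C7, C9, O1, C2, C4, C3, and back to C7. At the transition state the reacting atoms form a ring of six atoms, in a chair shape. The fluorine stays on C3, which becomes a carbon with four different neighbours in the product `CO[C:9]([CH2:7][C@H:3](F)[CH:4]=[CH2:2])=[O:1]`. The methoxy group stays on C9, which ends as the carbon of an ester group.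

That is one molecule and one saddle point. How high does the saddle point lie? From where do we count, and with which method? A convention comes ahead of any number. Throughout this answer, energies are given in electronic energy at ωB97M-V/def2-TZVP//B3LYP-D3(BJ)/def2-SVP in the gas phase, unless something else is named, and a barrier is counted from the reactant at its lowest located minimum.

With that settled, the calculation finds a 24.7 kcal/mol barrier in electronic energy above the reactant at its lowest located minimum at ωB97M-V/def2-TZVP//B3LYP-D3(BJ)/def2-SVP in the gas phase.

Now the starting point of the count. The path that leads back from the saddle point ends in a minimum of its own. What does the climb come to from there? Counted that way, the same saddle point has a 21.5 kcal/mol barrier in electronic energy above the minimum at the reactant end of the path at ωB97M-V/def2-TZVP//B3LYP-D3(BJ)/def2-SVP in the gas phase.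

Next the method. What do other levels give when the geometries are kept as they are? Side by side, the barrier in electronic energy above the reactant at its lowest located minimum in the gas phase, always with the saddle point and the minima on both sides as optimised at B3LYP-D3(BJ)/def2-SVP, comes to 19.9 kcal/mol at B3LYP-D3(BJ)/def2-SVP, 20.1 kcal/mol at B3LYP/6-31G(d), 18.9 kcal/mol at B3LYP-D3(BJ)/def2-TZVP, 24.4 kcal/mol at ωB97X-D/6-311+G(d,p) and 24.7 kcal/mol at ωB97M-V/def2-TZVP.

Each of these can then be held against the level at which the geometries were optimised. For one of them, set against B3LYP-D3(BJ)/def2-SVP, B3LYP/6-31G(d)//B3LYP-D3(BJ)/def2-SVP moves the barrier, counted from the reactant at its lowest located minimum, by 0.2 kcal/mol, which counts as about the same, both in electronic energy in the gas phase. For the next, set against B3LYP-D3(BJ)/def2-SVP, B3LYP-D3(BJ)/def2-TZVP//B3LYP-D3(BJ)/def2-SVP moves the barrier, counted from the reactant at its lowest located minimum, by 0.9 kcal/mol, which counts as about the same, both in electronic energy in the gas phase. For a third, set against B3LYP-D3(BJ)/def2-SVP, ωB97X-D/6-311+G(d,p)//B3LYP-D3(BJ)/def2-SVP raises the barrier, counted from the reactant at its lowest located minimum, by 4.5 kcal/mol, both in electronic energy in the gas phase.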